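`COC(=O)[C:2]1=[C:7](c2ccco2)[N:9](C)[C:6](=[O:8])[C:5]1=[O:1]`

What becomes of the bonds N9-C6 and C6-C5 in the step `COC(=O)[C:2]1=[C:7](c2ccco2)[N:9](C)[C:6](=[O:8])[C:5]1=[O:1]>>COC(=O)[C:2](/[C:7](c1ccco1)=[N:9]/C)=[C:5]=[O:1].[C-:6]#[O+:8]`, and which bonds have to be made in their place? As drawn, from left to right, this step is a loss of carbon monoxide from a pyrrole-2,3-dione to an imidoylketene. Both of those bonds break, and no bond forms between atoms that are apart in the reactant. The reactant `COC(=O)[C:2]1=[C:7](c2ccco2)[N:9](C)[C:6](=[O:8])[C:5]1=[O:1]` holds a five-membered ring of C2, C7, N9, C6 and C5: four carbons and one nitrogen. C2 and C7 share the double bond of the ring, and C5 and C6 are neighbouring carbonyl carbons, C5 bearing O1 and C6 bearing O8. C6 is bonded to N9, C5 and O8, and two of these three links are lost. It leaves with O8 alone as `[C-:6]#[O+:8]`. C6-O8 rises to a triple bond, and the drawing puts a negative formal charge on C6 and a positive one on O8. The remaining atoms open into the chain `C/[N:9]=[C:7](/[C:2](=[C:5]=[O:1])C(=O)OC)c1ccco1`. C2-C7 drops to a single bond. N9-C7 rises to a double bond. C5-C2 rises to a double bond, and C5 is then the ketene carbon, bonded to C2 and O1 alone. As for the groups at the reacting atoms, C2 carries a methyl ester group through its carbonyl carbon, C7 carries a furan ring through the ring carbon next to the furan oxygen, and N9 carries a methyl group. The barriers told here are electronic energies, all at B3LYP-D3(BJ)/def2-SVP; as its zero a barrier has the reactant at its lowest located minimum; nothing was optimised in a solvent model: the gas-phase geometries are kept, and the energy in such a model is computed on them as they are. This step's barrier stands at 48.8 kcal/mol in the gas phase and at 50.9 kcal/mol in a conductor-like polarizable continuum model of toluene, and the shift is +2.1 kcal/mol. Taking the 245 counted steps of the class together, eight of ten shifts lie from +2.1 kcal/mol to +3.2 kcal/mol, around a median of +2.8 kcal/mol; this step is one of the counted; it lies at the lower edge of that span. Turning to a further step of this class, the barrier in the gas phase plus 2.8 kcal/mol serves as the estimate of the one in the conductor-like model of toluene; the margin that goes with the estimate is 0.7 kcal/mol, the farthest that the span runs from its median; such a margin leaves the continuum model's own error aside. Carried out on this step, the rule gives 48.8 kcal/mol plus 2.8 kcal/mol, that is 51.6 kcal/mol; the calculation in the conductor-like model of toluene gives 50.9 kcal/mol, a distance of 0.7 kcal/mol, inside the margin; without the 2.8 kcal/mol of the rule the gap is 2.1 kcal/mol.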